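Student: Given `FC(F)(F)[C:3]#[N+:5][O-:2].CN(C)[C:9]#[C:6]C>>CN(C)[c:9]1[o:2][n:5][c:3](C(F)(F)F)[c:6]1C`, how do I follow what happens to the bonds, from the two molecules on the left to the ring on the right?

Tutor: Two bonds have to be made, C3-C6 and O2-C9. Every atom on the left reappears on the right, so let us read the structures slowly. In `[O-:2][N+:5]#[C:3]C(F)(F)F` the atoms C3, N5 and O2 form a chain: C3 carries the trifluoromethyl group and is joined to N5 by a triple bond as drawn, N5 bears a formal positive charge, and O2 bears a formal negative one. In `C[C:6]#[C:9]N(C)C` a triple bond joins C6 and C9; C6 carries a methyl group and C9 the dimethylamino group. Now look at `C[c:6]1[c:3](C(F)(F)F)[n:5][o:2][c:9]1N(C)C`. C3 is bonded to C6 and O2 to C9, so a ring of five atoms stands there, running O2, N5, C3, C6, C9 and back to O2. The three substituents stay on the carbons that held them.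

The step drawn here, read from left to right, is a 1,3-dipolar cycloaddition of a nitrile oxide to an alkyne.

Two things are open, and we take them in turn as we walk along the path: the place of the transition state, and the way the two new bonds share out the work. A word on the numbers comes in here. What follows is electronic energy at B3LYP-D3(BJ)/def2-SVP in the gas phase, with each barrier counted from the complex of the two partners, wherever nothing else is named. Likewise, by bond order is meant the Wiberg bond order in the IAO basis, by charge the IAO charge.

Where does the transition state lie? The transition state comes at 12% of the stretch of the path in which the bonds change. And how far have the two forming bonds come there? At the transition state the two forming bonds stand, on average, at 15% of their change in bond order; under 40% counts as early and over 60% as late, so it is early; the per cent of the stretch measures something else, the place on the way. Which of them has come further? C3-C6 is further along than O2-C9 at the transition state.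

Keep your eye on C3 and C6, then on O2 and C9: 12% of the way along the stretch of the path in which the bonds change, the electronic energy at B3LYP-D3(BJ)/def2-SVP in the gas phase lies 7.4 kcal/mol above the complex of the two partners; C3-C6 measures 2.12 Å (bond order 0.31), O2-C9 measures 3.47 Å (0.07). The calculation puts the climb at a 7.4 kcal/mol barrier in electronic energy above the complex of the two partners at B3LYP-D3(BJ)/def2-SVP in the gas phase. Beside it stands a 12.0 kcal/mol barrier in electronic energy above the complex of the two partners at ωB97M-V/def2-TZVP//B3LYP-D3(BJ)/def2-SVP in the gas phase.

Do C3-C6 and O2-C9 change together or one after the other? Along the path C3-C6 changes before O2-C9. Where along the way does each reach the midpoint of its change? C3-C6 reaches half of its change at 22% of the stretch of the path in which the bonds change, and O2-C9 reaches half of its change at 81% of that stretch. As for the shape of the whole path, the path runs in two stages through a single transition state, with no minimum between them.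

Now put your eye on O2 and C9, with C3 and C6 beside them: 98% of the way along the stretch of the path in which the bonds change, the electronic energy at B3LYP-D3(BJ)/def2-SVP in the gas phase lies 65.6 kcal/mol below the complex of the two partners; C3-C6 measures 1.43 Å (bond order 1.19), O2-C9 measures 1.42 Å (1.02).

The path goes on beyond the point at 98% of that stretch: the energy there is still 17.3 kcal/mol above the minimum at the product end of the path. In the calculation, the step comes to a reaction energy of -82.9 kcal/mol in electronic energy between the minima at the two ends of the path at B3LYP-D3(BJ)/def2-SVP in the gas phase.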